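The reactant `C/[C:2](C(N)=O)=[C:1](/[OH:9])[CH2:6]C` is an enol: C1 carries the hydroxyl group of O9 and the methylene carbon C6 of an ethyl group, and C2, joined to C1 by the double bond, carries a methyl group and a primary amide group. The step leads to `[H]/[O+:9]=[C-:1]\[C:2](C)(C(N)=O)[CH2:6]C`. What changes in this step is this: a carbon-carbon bond forms, a carbon-carbon bond breaks, a carbon-oxygen single bond becomes a double bond and a carbon-carbon double bond becomes a single bond; the class of this step holds steps that start from one molecule, taken from a public data set and computed anew, that share one pattern of such changes with it. In the steps of one class the same bonds change and the same ones share an atom; the members have at most 10 non-hydrogen atoms. Four labelled atoms take part, C1, C2, C6 and O9, and the reactant shows no formal charge on any of them. C6 has two hydrogens and a methyl group beside its bond to C1. The two carbon-carbon sigma bonds that change share C6: C6-C2 forms and C6-C1 breaks. C1-O9 rises to a double bond, and C1-C2 drops to a single bond. At the saddle point C1, C2 and C6 form a three-membered ring, and O9 lies outside it. In the product C2 is a quaternary carbon with four carbon neighbours: C1, the methyl carbon, the amide carbon and C6 of the ethyl group. C1 has two neighbours, C2 and O9, and is drawn with a formal negative charge. O9 bears a hydrogen and is drawn with a formal positive charge. In this class one molecule passes through the saddle point; its barriers here are measured from the minimum at the reactant end of the path, at B3LYP-D3(BJ)/def2-SVP, on that level's own geometries and harmonic frequencies, the gas ideal at 1 atm, 298.15 K. Three terms lead from the electronic barrier to the free energy of activation: zero-point energy, thermal enthalpy, and minus the temperature times the entropy, each as a change. For this step the calculation gives 93.4 kcal/mol in electronic energy and 92.1 kcal/mol in free energy: its correction is -1.3 kcal/mol. The class is counted over 65 steps: their median correction is -1.3 kcal/mol, and four in five of them fall between -2.2 kcal/mol and -0.6 kcal/mol; the step told here lies inside that range. Taking 1.3 kcal/mol off the electronic barrier of each of these steps gave the one in free energy to within 0.9 kcal/mol in at least four cases in five: the margin to keep. 93.4 kcal/mol less 1.3 kcal/mol leaves 92.1 kcal/mol; computed: 92.1 kcal/mol; the gap, 0.0 kcal/mol, lies inside the margin.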